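What does "the barrier" of this step mean, and how high is it?

Let us read the structures first: `C1C[C:5](=[CH2:1])[C:7]1=[CH2:4].COC(OC)[CH:2]=[O:8]>>COC(OC)[C@H:2]1[CH2:4][C:7]2=[C:5](CC2)[CH2:1][O:8]1`. C1 and C4 are methylene ends. They sit on C5 and C7, and those two carbons belong to a four-membered ring. C2 is the aldehyde carbon, it bears the dimethoxymethyl group, and O8 is its oxygen.

As drawn, from left to right, this step is a hetero-Diels-Alder reaction of a diene with a heterodienophile.

C4-C2 and C1-O8 are the two new bonds, and they close a six-membered ring that holds O8. C7-C5 rises to a double bond. C4-C7 drops to a single bond, C5-C1 drops to a single bond, and C2-O8 drops to a single bond.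

What would a forecaster make of this from the drawing alone? The forecaster reasoned that the four-membered ring would hold the diene ready and help the barrier. The aldehyde was expected to be a reluctant partner, since the dimethoxymethyl group should withdraw only mildly. The forecaster judged that this reluctance would set the barrier. The forecaster argued that turning two pi bonds into two sigma bonds should release much energy. It expected part of that gain to be lost with C5-C7 inside the four-membered ring. It expected the new carbon-oxygen sigma bond to recover some of that loss. It judged that the step would run downhill by less than an all-carbon cycloaddition would.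

Now the question itself. A barrier becomes a number once its terms are fixed: unless something else is named, an energy here is an electronic energy at ωB97M-V/def2-TZVP on geometries from B3LYP-D3(BJ)/def2-SVP in the gas phase and a barrier is counted from the separated molecules. For this step the calculation finds a barrier that comes to 21.8 kcal/mol in electronic energy above the separated molecules at ωB97M-V/def2-TZVP//B3LYP-D3(BJ)/def2-SVP in the gas phase. The blind forecast of 27.0 kcal/mol for the barrier in electronic energy above the separated molecules at ωB97M-V/def2-TZVP//B3LYP-D3(BJ)/def2-SVP in the gas phase lies 5.2 kcal/mol over the calculated value.

That is one number for one saddle point, and the same structure can be priced by other methods. The geometries stay as they are in the next comparison, and the method alone changes. With the saddle point and the minima on both sides kept as optimised at B3LYP-D3(BJ)/def2-SVP, the barrier in electronic energy above the separated molecules in the gas phase comes to 15.0 kcal/mol at B3LYP-D3(BJ)/def2-SVP, 22.9 kcal/mol at B3LYP/6-31G(d), 14.3 kcal/mol at B3LYP-D3(BJ)/6-31G(d), 12.8 kcal/mol at PBE0-D3(BJ)/def2-SVP and 21.8 kcal/mol at ωB97M-V/def2-TZVP.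

Each of these values can also be set against the level that made the geometries. In the first pairing, set against B3LYP-D3(BJ)/def2-SVP, B3LYP/6-31G(d)//B3LYP-D3(BJ)/def2-SVP raises the barrier, counted from the separated molecules, by 7.9 kcal/mol; both barriers are in electronic energy in the gas phase. The second pairing runs the same way: set against B3LYP-D3(BJ)/def2-SVP, B3LYP-D3(BJ)/6-31G(d)//B3LYP-D3(BJ)/def2-SVP moves the barrier, counted from the separated molecules, by 0.7 kcal/mol: the two values count as about the same; both barriers are in electronic energy in the gas phase. The third pairing completes the set: set against B3LYP-D3(BJ)/def2-SVP, PBE0-D3(BJ)/def2-SVP//B3LYP-D3(BJ)/def2-SVP lowers the barrier, counted from the separated molecules, by 2.2 kcal/mol; both barriers are in electronic energy in the gas phase.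

So much for the climb; now for where the step leads. The step ends with a reaction energy that comes to -27.3 kcal/mol in electronic energy between the separate, relaxed molecules of the two sides at ωB97M-V/def2-TZVP//B3LYP-D3(BJ)/def2-SVP in the gas phase. The blind forecast of -18.0 kcal/mol for the reaction energy in electronic energy between the separate, relaxed molecules of the two sides at ωB97M-V/def2-TZVP//B3LYP-D3(BJ)/def2-SVP in the gas phase lies 9.3 kcal/mol over the calculated value. The path has a reaction energy that comes to -21.7 kcal/mol in electronic energy between the minima at the two ends of the path at ωB97M-V/def2-TZVP//B3LYP-D3(BJ)/def2-SVP in the gas phase. It also has a reaction energy that comes to -19.6 kcal/mol in electronic energy between the minima at the two ends of the path at B3LYP-D3(BJ)/def2-SVP in the gas phase.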